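How far along its path does the saddle point of this step lie, and where does that stand among the steps of its class?

Let us start at the reactant end of the path, before any bond has started to change, with the reaction as drawn: `N#C[C:5]1=[C:1](C#N)[C@H:8]2[CH2:9][CH2:2][C@@H:10]1[CH:4]=[C:6]2C(=O)C(F)(F)F>>N#C[c:5]1[c:1](C#N)[cH:8][c:6](C(=O)C(F)(F)F)[cH:4][cH:10]1.[CH2:9]=[CH2:2]`. As drawn, from left to right, this step is a retro-Diels-Alder loss of an alkene from a bicyclooctadiene to an arene.

The reactant, `N#C[C:1]1=[C:5](C#N)[C@H:10]2[CH:4]=[C:6](C(=O)C(F)(F)F)[C@@H:8]1[CH2:9][CH2:2]2`, is a bicyclic molecule with two bridgehead carbons, C8 and C10, each carrying one hydrogen. Three bridges join them. One runs through C1 and C5, which share a double bond. Another runs through C6 and C4, which share the other double bond. The third runs through C9 and C2, two methylene carbons joined by a single bond.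

Now look at what sits on these atoms. C1 and C5 each bear a cyano group. C6 bears a trifluoroacetyl group, a carbonyl carbon with a trifluoromethyl group on it. C4 carries one hydrogen, and C9 and C2 carry two hydrogens each and no other group. The two bridgeheads therefore have different neighbours: C8 stands between C1, with its cyano group, and C6, with its trifluoroacetyl group, while C10 stands between C5, with its cyano group, and C4, with its hydrogen.

Two bonds break in this step: C8-C9 and C10-C2. They are the two single bonds that tie the methylene bridge to the bridgeheads. The bridge of C9 and C2 leaves as ethene, `[CH2:9]=[CH2:2]`, and C2-C9 rises to a double bond. Every other change lies in the six-membered ring of C8, C1, C5, C10, C4 and C6, which stays closed and ends as the arene `N#C[c:5]1[cH:10][cH:4][c:6](C(=O)C(F)(F)F)[cH:8][c:1]1C#N`. C8-C1, C8-C6, C5-C10 and C10-C4, drawn single in the reactant, gain double-bond character. C1-C5 and C4-C6, drawn double in the reactant, lose double-bond character and become ring bonds of the arene. The two cyano groups stay on C1 and C5, the trifluoroacetyl group stays on C6, and in the arene C8, C4 and C10 each carry one hydrogen.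

At B3LYP-D3(BJ)/def2-SVP in the gas phase: electronic energies, counted from the minimum at the reactant end of the path; a bond's progress is the share made of its change in Wiberg bond order between the path's two ends. This step's barrier is 30.9 kcal/mol and its reaction energy +2.7 kcal/mol. At the saddle point C8-C9 measures 2.08 Å (bond order 0.47) and C10-C2 measures 2.18 Å (bond order 0.41). There the two breaking bonds have come 54% of their way on the mean; in its class, 43 steps computed alike, the median is 50% and eight of ten lie between 49% and 50%: this step lies over the upper end of that span. Of these steps the half with a reaction energy of -10.3 kcal/mol or under has its saddle points at a median of 49%, the other half at 50%: within a point of each other: in this class the two halves do not part; this step is of the less downhill half. Three classes computed alike, in the order of their median reaction energies, each with that median and with the median of how far the bonds have come at its saddle points: an epoxidation of an alkene by a peracid (the Prilezhaev reaction), 120 steps: -52.6 kcal/mol, 28%; this step's class, 43 steps: -10.3 kcal/mol, 50%; a loss of dihydrogen from a five-membered ring (a 1,4-elimination across the ring), 128 steps: +10.1 kcal/mol, 47%. Eight of ten or more of the steps of this step's class keep within one point of its median; allow for as much on a next step of the class.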